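`[cH:1]1[cH:4][n:2][n:7][cH:3][n:6]1.[CH2:9]=[CH2:11]>>[CH:1]1=[N:6][C@@H:3]2[N:7]=[N:2][C@H:4]1[CH2:9][CH2:11]2`

`[cH:1]1[cH:4][n:2][n:7][cH:3][n:6]1.CC(C)C[CH:11]=[CH2:9]>>CC(C)C[C@@H:11]1[C@@H:3]2[N:7]=[N:2][C@@H:4]([CH:1]=[N:6]2)[CH2:9]1`

The two reactions drawn here belong to one class: read from left to right, each is a Diels-Alder reaction of an azine with an alkene or allene.

In the hydrogen member and the isobutyl member alike, the azine is one six-membered ring of three carbons and three nitrogens, running C1, C4, N2, N7, C3, N6 and back to C1. Its partner is an alkene whose double bond joins C9 to C11. In the hydrogen member that alkene is ethene. In the isobutyl member C9 is a methylene end, and C11 carries one hydrogen and the isobutyl group. In both reactions two bonds form, C4-C9 and C3-C11, and no bond breaks. C3 and C4 lie three ring bonds apart on either path around the azine. C9-C11 drops to a single bond. N2-N7 rises to a double bond, and so does C1-N6. C4-N2, N7-C3, C1-C4 and C3-N6 each drop to a single bond. The one group that is changed stands on C11, where the hydrogen member has a hydrogen and the isobutyl member has the isobutyl group; C11 is itself an atom of the new bond C3-C11. Each product is bicyclic: bridgeheads C3 and C4 are joined by three bridges of two atoms each, N7 with N2, N6 with C1, and C11 with C9.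

One set of geometries, from B3LYP-D3(BJ)/def2-SVP, serves both levels; all barriers here are electronic energies in the gas phase; a gap is called only where it is larger than 1.0 kcal/mol; a barrier means, for both members, the height above the separated molecules. The hydrogen member's barrier stands at 14.9 kcal/mol and the isobutyl member's at 15.9 kcal/mol at B3LYP-D3(BJ)/def2-SVP; at 1.0 kcal/mol apart the two are too close to call. At ωB97M-V/def2-TZVP, the hydrogen member has a barrier of 18.3 kcal/mol and the isobutyl member one of 19.4 kcal/mol; the hydrogen member's is the lower by 1.1 kcal/mol. The change from B3LYP-D3(BJ)/def2-SVP to ωB97M-V/def2-TZVP moves the hydrogen member's barrier by +3.4 kcal/mol and the isobutyl member's by +3.5 kcal/mol; the gap between the two, counted as the isobutyl member's barrier less the hydrogen member's, changes from +1.0 kcal/mol to +1.1 kcal/mol, by 0.1 kcal/mol. Across 319 counted pairs of 277 reactions in this class, by size, the median move is 4.0 kcal/mol for a barrier and 0.6 kcal/mol for a gap, and eight gaps of ten move by 1.6 kcal/mol or less; of the 193 pairs whose gap is called at B3LYP-D3(BJ)/def2-SVP, the order at ωB97M-V/def2-TZVP is the same in 151, the reverse in 6 and too close to call in 36; the class's count takes in this pair too. With a further pair of the class in view, the gap at B3LYP-D3(BJ)/def2-SVP stands for the gap at ωB97M-V/def2-TZVP, give or take 1.6 kcal/mol in eight cases of ten; a single barrier is another matter: its median move, 4.0 kcal/mol, is at least twice the gap's, 0.6 kcal/mol; the 1.6 kcal/mol comes from the spread of the gaps' moves and says nothing of the error of either level. Here the gap moves by 0.1 kcal/mol, which is within the allowance of 1.6 kcal/mol; the order of the two is too close to call at B3LYP-D3(BJ)/def2-SVP and called at ωB97M-V/def2-TZVP, with the hydrogen member the lower.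

How often such an estimate holds was counted on some computed cases of the class; for further cases it may hold less often.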